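Start at the reactant end of the path, with every bond still as drawn on the left: `Clc1cccc([C:3]2=[CH:9][CH:4]=[CH:5][C@H:8]2[SiH3:2])c1>>Clc1cccc([C@@:3]2([SiH3:2])[CH:8]=[CH:5][CH:4]=[CH:9]2)c1`. As drawn, from left to right, this step is a [1,5]-sigmatropic shift of a silyl group around a cyclopentadiene ring.

Reactant first, read straight off the drawing. The ring is a cyclopentadiene: five carbons, two double bonds, one saturated carbon. Going round it by labels: C3, C9, C4, C5, C8, and back to C3. The two double bonds are C3-C9 and C4-C5, and the single bond C9-C4 joins them. C8 is the saturated carbon. It carries the silyl group, with Si2 as its silicon, plus one hydrogen, and its ring neighbours are C3 and C5. C3 carries the aryl group, a phenyl ring with a chlorine meta to the point of attachment. C9, C4 and C5 each carry one hydrogen. Worth keeping in mind for the reacting atoms: the silicon starts on C8, directly next to the aryl-bearing C3, and the other neighbour of C8, which is C5, carries only its hydrogen.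

Now the product end. Same five carbons, same aryl group on C3, but C3 is now the saturated ring carbon and carries both the silyl group and the aryl group. C8 is now a ring carbon with one hydrogen, part of the double bond C8-C5. The other double bond is C9-C4, and the single bond C4-C5 joins the two.

Bond by bond, then. At silicon, Si2-C3 forms and Si2-C8 breaks, so the silyl group travels from one ring carbon to the adjacent one. In the ring, C8-C5 rises to a double bond and C9-C4 rises to a double bond. C3-C9 drops to a single bond and C4-C5 drops to a single bond. That makes one bond formed, one broken and four ring bonds changing order, all in this one step. The three hydrogens on Si2, the aryl group on C3 and the chlorine on the aryl ring stay where they are from end to end.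

Counted from the minimum at the reactant end of the path, the energies are electronic, at B3LYP-D3(BJ)/def2-SVP in the gas phase; how far a bond has come is measured by the share made of its change in Wiberg bond order from end to end of the path. The barrier comes to 17.2 kcal/mol, the reaction energy to +7.6 kcal/mol. The saddle point has Si2-C3 at 2.16 Å (bond order 0.41) and Si2-C8 at 2.18 Å (bond order 0.40). On the mean the two forming and breaking bonds have come 53% of their way at the saddle point; the 152 steps of its class computed alike show a median of 51%, eight of ten between 49% and 54%: this step lies at the upper edge of that span, within a point of its end. These steps split at their median reaction energy, +1.4 kcal/mol: the half with the lower reaction energies has its saddle points at a median of 50%, the other half at 52%: in this class the bonds have come less far at the saddle points of the steps with the lower reaction energies; this step is of the half with the higher reaction energies. Beside two other classes computed alike, from the most downhill on, each with its median reaction energy and the median of how far the bonds have come at its saddle points: a 1,3-dipolar cycloaddition of an azomethine imine to an alkyne, 57 steps: -58.7 kcal/mol, 24%; a 1,3-dipolar cycloaddition of an azimine to an alkene, 45 steps: -26.9 kcal/mol, 39%; this step's class, 152 steps: +1.4 kcal/mol, 51%. Eight of ten or more of the steps of this step's class keep within 3 points of its median; allow for as much on a next step of the class; less far the lower that next step's reaction energy.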